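`O=c1o[cH:3][cH:4][c:6](C(F)(F)F)[cH:9]1.FC(F)(F)[C:2]#[CH:5]>>O=C1O[C@H:3]2[CH:4]=[C:6](C(F)(F)F)[C@@H:9]1[CH:5]=[C:2]2C(F)(F)F`

`O=c1o[cH:3][cH:4][c:6](C(F)(F)F)[cH:9]1.CS[C:2]#[CH:5]>>CS[C:2]1=[CH:5][C@H:9]2C(=O)O[C@@H:3]1[CH:4]=[C:6]2C(F)(F)F`

One class holds both reactions shown: taken from left to right as drawn, either one is a Diels-Alder reaction of a 2-pyrone with an alkyne.

The pyrone on the left-hand side is the same molecule in both reactions: a six-membered ring of the ring oxygen, the carbonyl carbon, C3, C4, C6 and C9, with a trifluoromethyl group of its own on C6. Beside it stands a terminal alkyne, with C2 triple-bonded to C5 and a hydrogen on C5. The alkyne is where the two reactions part. In the trifluoromethyl member, C2 carries a trifluoromethyl group; in the methylthio member, C2 carries a methylthio group, bound through its sulfur. That is the one group changed.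

The right-hand side of each reaction is a single bridged molecule, in which the ester link of the pyrone spans a new six-membered carbon ring. Two bonds form, C9-C5 and C3-C2, and they tie both alkyne carbons to the pyrone ring. No bond is gone. C4-C3 drops to a single bond, and so does C9-C6, while C6-C4 rises to a double bond. C5-C2 is a double bond on the right-hand side.

The changed group stands on C2 on the right-hand side as well. It therefore stands on an atom whose bonds change, on both sides of both reactions, and on the right-hand side C2 is a ring carbon bonded to C3 and C5.

The structures of reactants and products were optimised once, in the gas phase, and both media use them; what is compared throughout is the electronic reaction energy at B3LYP-D3(BJ)/def2-SVP; for both members the reaction energy is taken between the separate, relaxed molecules of the two sides, right-hand side less left-hand side; lower means more negative or less positive, and a lower member is named only where the two differ by more than 1.0 kcal/mol.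

The reaction energies in the gas phase are -45.6 kcal/mol (the trifluoromethyl member) and -42.3 kcal/mol (the methylthio member): a difference of 3.3 kcal/mol, and the trifluoromethyl member lies lower.

For the reaction energy in a conductor-like polarizable continuum model of toluene the calculation returns -45.3 kcal/mol for the trifluoromethyl member and -41.7 kcal/mol for the methylthio member; the trifluoromethyl member's reaction energy is the lower of the two, by 3.6 kcal/mol.

On paper, the methylthio member's reaction forwards and the trifluoromethyl member's backwards add up to an exchange, whose energy is the methylthio member's reaction energy less the trifluoromethyl member's.

As the medium changes, the trifluoromethyl member's reaction energy shifts by +0.3 kcal/mol, the methylthio member's by +0.6 kcal/mol: the difference goes from +3.3 kcal/mol to +3.6 kcal/mol, a change of 0.3 kcal/mol.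

In this class, where 533 pairs of 315 reactions are counted, the median sizes are 1.1 kcal/mol for the shift of a reaction energy and 0.3 kcal/mol for the change of a difference; in eight pairs out of ten the change stays at 0.5 kcal/mol or less; 414 pairs can be ranked in the gas phase, and in the conductor-like model of toluene the ranking is unchanged in 395, reversed in none and lost, as too close, in 19; this pair is part of that count.

On a further pair from this class, take the difference as it stands in the gas phase and use that value in the conductor-like model of toluene: eight pairs out of ten stay within 0.5 kcal/mol; the ranking is kept in 395 of 414 ranked pairs; the 0.3 kcal/mol of a difference compares with 1.1 kcal/mol for a reaction energy on its own: at least double; whether the continuum model is right in itself, these counts do not say.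

For this pair the rule is off by 0.3 kcal/mol, a miss within the 0.5 kcal/mol that covers eight pairs in ten; and the trifluoromethyl member keeps the lower reaction energy from the gas phase to the conductor-like model of toluene.

How often such an estimate holds was counted on some computed cases of the class; for further cases it may hold less often.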